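`C[Si](C)(C)[C:2]#[CH:5].C[S:8][OH:4]`

C5-H4 and C2-S8 have to be made and O4-H4 has to be broken, as you can read from the reaction: `C[Si](C)(C)[C:2]#[CH:5].C[S:8][OH:4]>>C[Si](C)(C)[C:2](=[CH2:5])[S@:8](C)=[O:4]`. As drawn, from left to right, this step is a syn addition of a sulfenic acid to an alkyne over five centres, giving the vinyl sulfoxide. What does each molecule bring? The alkyne is trimethylsilylacetylene: you have a carbon-carbon triple bond, C5-C2, whose inner carbon C2 carries silicon with its three methyl groups, and whose end carbon C5 carries one hydrogen. The partner is methanesulfenic acid: S8 carries a methyl group and O4, and O4 carries H4. And what is new in the product? C5-C2 is a double bond there, and C5 is a methylene end whose second hydrogen is H4. C2 bears silicon and S8. S8 bears its methyl group, C2 and O4, and the sulfur-oxygen bond, single in the acid, is drawn double.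

The class here is one where two molecules meet at the saddle point; the barriers stand above the separated molecules, and B3LYP-D3(BJ)/def2-SVP supplied energies, geometries and harmonic frequencies, for ideal gases at 298.15 K, 1 atm each. A Gibbs free energy of activation adds to the electronic barrier the changes in zero-point energy, thermal enthalpy and, times minus the temperature, entropy. In electronic energy the barrier is 6.7 kcal/mol, in free energy 16.8 kcal/mol: this step's correction comes to +10.1 kcal/mol. At the saddle point the two partners travel and tumble as one body; the free motion that is lost shows in the entropy term, +12.3 kcal/mol by itself. The class is counted over 338 steps: their median correction is +10.7 kcal/mol, and four in five of them fall between +9.4 kcal/mol and +12.2 kcal/mol; the step told here lies inside that range. With 10.7 kcal/mol added, the electronic barrier met the barrier in free energy within 1.5 kcal/mol in at least four of five counted steps; the same serves for a further step of the class. This step's own sum, 17.4 kcal/mol, misses the computed 16.8 kcal/mol by 0.6 kcal/mol: inside the margin.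

How often such an estimate holds was counted on some computed cases of the class; for further cases it may hold less often.

B3LYP-D3(BJ)/def2-SVP puts this step's electronic barrier too low: on the same geometries ωB97M-V/def2-TZVP gives 14.6 kcal/mol.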